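How high is the barrier of the step below, and which kind of energy and which zero does each quoted value belong to?

In `c1ccc([N+:5](=[CH2:4])[O-:8])cc1` a phenyl group sits on N5, which also bears O8 and the methylene carbon C4. In `C/[CH:3]=[CH:2]\OC(F)(F)F` C3 carries a methyl group and C2 a trifluoromethoxy group. The whole step as drawn is `c1ccc([N+:5](=[CH2:4])[O-:8])cc1.C/[CH:3]=[CH:2]\OC(F)(F)F>>C[C@@H:3]1[CH2:4][N:5](c2ccccc2)[O:8][C@@H:2]1OC(F)(F)F`. Two bonds form, C4-C3 and O8-C2, and the drawn product holds a ring of five atoms. C4-N5 drops to a single bond, and C3-C2 drops to a single bond. As drawn, from left to right, this step is a 1,3-dipolar cycloaddition of a nitrone to an alkene.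

The forecaster reasoned that the phenyl group on N5 should stabilize the nitrone and raise the barrier slightly. The forecaster reasoned that the trifluoromethyl group should weaken the donation from the enol ether oxygen. The cis placement of the methyl and trifluoromethoxy groups was thought to add a further cost to the barrier. The forecaster reasoned that exchanging the alkene pi bond and the pi character of the nitrone for two new sigma bonds should release energy strongly. It expected the lost delocalization of the nitrone and the adjacent ring substituents to take some of that back.

Now the climb itself. What follows is electronic energy at ωB97M-V/def2-TZVP on geometries from B3LYP-D3(BJ)/def2-SVP in the gas phase, with each barrier counted from the separated molecules, wherever nothing else is named. The transition state computed for this step is the endo one; the exo one lies lower in energy. The calculation gives a barrier of 11.2 kcal/mol at ωB97M-V/def2-TZVP//B3LYP-D3(BJ)/def2-SVP in the gas phase, in electronic energy, above the separated molecules. The blind forecast of 14.0 kcal/mol for the barrier in electronic energy above the separated molecules at ωB97M-V/def2-TZVP//B3LYP-D3(BJ)/def2-SVP in the gas phase came out 2.8 kcal/mol too high.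

Zero-point energy comes in next, with a barrier of 12.6 kcal/mol at ωB97M-V/def2-TZVP//B3LYP-D3(BJ)/def2-SVP in the gas phase, in electronic energy with zero-point energy, above the separated molecules. The enthalpy of activation is the enthalpy of the saddle point minus that of the starting molecules, so it holds the thermal terms beside the electronic energy. Enthalpy brings a barrier of 12.1 kcal/mol at ωB97M-V/def2-TZVP//B3LYP-D3(BJ)/def2-SVP in the gas phase, in enthalpy, above the separated molecules. Free energy brings a barrier of 26.1 kcal/mol at ωB97M-V/def2-TZVP//B3LYP-D3(BJ)/def2-SVP in the gas phase, in free energy (harmonic, 1 atm), above the separated molecules. A separate treatment of the low modes yields a barrier of 27.1 kcal/mol at ωB97M-V/def2-TZVP//B3LYP-D3(BJ)/def2-SVP in the gas phase, in free energy (low modes after Grimme, 1 atm), above the separated molecules. A change of standard state leads to a barrier of 24.3 kcal/mol at ωB97M-V/def2-TZVP//B3LYP-D3(BJ)/def2-SVP in the gas phase, in free energy (harmonic, 1 M), above the separated molecules. Both changes at once yield a barrier of 25.2 kcal/mol at ωB97M-V/def2-TZVP//B3LYP-D3(BJ)/def2-SVP in the gas phase, in free energy (low modes after Grimme, 1 M), above the separated molecules.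

The second zero is the complex that the two partners form. From there the climb comes out as a barrier of 16.1 kcal/mol at ωB97M-V/def2-TZVP//B3LYP-D3(BJ)/def2-SVP in the gas phase, in electronic energy, above the complex of the two partners. The same zero carries a barrier of 21.6 kcal/mol at ωB97M-V/def2-TZVP//B3LYP-D3(BJ)/def2-SVP in the gas phase, in free energy (harmonic, 1 atm), above the complex of the two partners. Counted from the complex of the two partners the barrier in electronic energy at B3LYP-D3(BJ)/def2-SVP in the gas phase is 7.7 kcal/mol higher than counted from the separated molecules. The depth of the complex is no sharp number here: in a double-zeta basis close partners borrow each other's basis functions, and that lowers both the complex and the transition state by a few kcal/mol against the separated molecules.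

Last comes where the step leads. The step delivers a -32.7 kcal/mol reaction energy at B3LYP-D3(BJ)/def2-SVP in the gas phase, in electronic energy, between the minima at the two ends of the path. It also shows a -37.8 kcal/mol reaction energy at ωB97M-V/def2-TZVP//B3LYP-D3(BJ)/def2-SVP in the gas phase, in electronic energy, between the minima at the two ends of the path. The molecules show a -44.8 kcal/mol reaction energy at ωB97M-V/def2-TZVP//B3LYP-D3(BJ)/def2-SVP in the gas phase, in electronic energy, between the separate, relaxed molecules of the two sides. The blind forecast of -28.0 kcal/mol for the reaction energy in electronic energy between the separate, relaxed molecules of the two sides at ωB97M-V/def2-TZVP//B3LYP-D3(BJ)/def2-SVP in the gas phase came out 16.8 kcal/mol too high.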